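What could the forecaster see? It had the two drawn structures, the bonds that change, the level and the medium, and none of the calculated numbers. The reactant is `C[C@@:6](O)([CH:4]=O)/[C:5](O)=[CH:1]\O` and the product is `C/[C:6](O)=[C:5](/O)[C@H:1](O)[CH:4]=O`.

What do the drawings show? In the reactant the formyl carbon C4 is bonded to C6, which also bears a methyl group and a hydroxyl group. C6 is bonded to C5, and C5 is double-bonded to C1; each of these two carbons bears a hydroxyl group. C6-C4 breaks and C1-C4 forms. C1-C5 drops to a single bond, and C5-C6 rises to a double bond. The four reacting atoms make a ring of four at the transition state.

How high did the forecaster think the barrier would be? The forecaster reasoned that the hydroxyl groups on the double bond would push electron density toward the carbonyl of the migrating formyl group. It thought that the hydroxyl group on the carbon being left would help to release that end. The forecaster concluded that this pairing should bring the barrier below that of an unassisted shift, but that a carbon bridging a three-carbon frame would keep it from being small.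

Where did it put the transition state? The forecaster judged the two sides to be isomers of one type, with the product expected to be slightly lower for its methyl-bearing double bond. The forecaster inferred that a nearly thermoneutral step with a symmetric-looking bridge should have a central transition state. It expected both partial bonds to be of similar length, with the forming bond guessed a little shorter than the breaking one.

What does the geometry of the saddle point look like? The calculation gives 1.87 Å for C6-C4 and 1.89 Å for C1-C4 at the transition state.

How far have the bonds changed there? A word on the quantities: charges are IAO charges and bond orders are Wiberg bond orders in the IAO basis, at B3LYP-D3(BJ)/def2-SVP on the data set's geometries. The calculation gives C6-C4 with a bond order of 0.53 at the transition state and C1-C4 with a bond order of 0.54. The two bonds of the frame come out as C1-C5 with a bond order of 1.14 and C5-C6 with a bond order of 1.13. On the average of the forming and the breaking bond: the two forming and breaking bonds have made 51% of their change in bond order on average.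

How are the energies counted? For the energies, what follows is electronic energy at B3LYP-D3/TZVP in the gas phase wherever nothing else is named, with each barrier counted from the reactant as the data set optimised it on its own. Bond orders and charges are ours, at B3LYP-D3(BJ)/def2-SVP on the geometries of the RGD1 data set; the energies are that set's own, at B3LYP-D3/TZVP; the set assigned the saddle point to this reaction with a trained classifier, and it reports no path followed from it at a DFT level. The data set lists this step in the opposite direction: the side told here as the reactant is the one that it lists as the product, and the barrier told here is counted from the data set's own energies of the saddle point and of that side.

How high is the saddle point? The calculation gives a barrier of 45.3 kcal/mol in electronic energy at B3LYP-D3/TZVP in the gas phase (above the reactant as the data set optimised it on its own).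

How do the two sides compare? The calculation gives a reaction energy in electronic energy at B3LYP-D3/TZVP in the gas phase (between the molecules of the two sides, each as the data set optimised it on its own) that comes to -4.8 kcal/mol. For the way back it gives a reverse barrier of 50.1 kcal/mol in electronic energy at B3LYP-D3/TZVP in the gas phase (above the product as the data set optimised it on its own).

What became of each item of the forecast? On the barrier: the blind forecast of 29.0 kcal/mol for the barrier in electronic energy at B3LYP-D3/TZVP in the gas phase (above the reactant as the data set optimised it on its own) came out 16.3 kcal/mol too low. On the place of the transition state: the blind forecast that the transition state would be central holds: the saddle point is central. On the breaking bond: the blind forecast of 2.20 Å for C6-C4 at the transition state came out 0.33 Å too long. On the forming bond: the forecast of 2.10 Å for C1-C4 came out 0.21 Å too long.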